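Bonds to make in `[F:6][C:5][F:4].N#CC[C:2]#[C:9]C(F)(F)F>>N#CC[C:2]1=[C:9](C(F)(F)F)[C@@:5]1([F:6])[F:4]`: C5-C2 and C5-C9 form, and no drawn bond breaks. As drawn, from left to right, this step is an addition of a singlet carbene to an alkyne (a cyclopropene forms). The small molecule is difluorocarbene: C5 carries F6 and F4, has no other neighbour and holds no hydrogen. The other molecule is an alkyne with two different ends. C2 is the end that carries a methylene, and that methylene carries the cyano group, with one carbon between C2 and the cyano group. C9 is the end that carries the trifluoromethyl group directly. C2-C9 is drawn triple in the alkyne and double in the product. Both new bonds end at C5, one from each alkyne carbon, and that closes a three-membered ring of C2, C9 and C5. In the product C5 has four neighbours: C2, C9, F6 and F4. C2 and C9 each have three: C2 has C9, C5 and the methylene, and C9 has C2, C5 and the trifluoromethyl carbon. A barrier is counted from the separated molecules; barriers are told in electronic energy, at B3LYP-D3(BJ)/def2-SVP; no structure was relaxed in a solvent model: each such model acts on the gas-phase geometries as they are. This step has a barrier of 4.1 kcal/mol in the gas phase and one of 5.9 kcal/mol in a conductor-like polarizable continuum model of acetonitrile, and the shift is +1.8 kcal/mol. In the class as counted, 101 steps, the barrier shifts by a median of +1.3 kcal/mol, in eight of ten steps by +0.9 kcal/mol to +1.7 kcal/mol; this step is one of the counted; it lies above that span. For a further step that belongs to this class, the barrier in the conductor-like model of acetonitrile is estimated as the one in the gas phase plus 1.3 kcal/mol; the margin on that is 0.4 kcal/mol (so far does the span reach from its median); such a margin leaves the continuum model's own error aside. Carried out on this step, the rule gives 4.1 kcal/mol plus 1.3 kcal/mol, that is 5.4 kcal/mol; the barrier computed in the conductor-like model of acetonitrile is 5.9 kcal/mol, and that leaves 0.5 kcal/mol, outside the margin; the barrier in the gas phase, left as it is, lies 1.8 kcal/mol from the value computed in the conductor-like model of acetonitrile. B3LYP-D3(BJ)/def2-SVP puts this step's gas-phase barrier too low: on the same geometries ωB97M-V/def2-TZVP gives 11.8 kcal/mol.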